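How far along its path does the saddle point of this step lie, and where does that place the step among the other steps of its class?

As drawn in `C[N:7](C)[C:8][CH3:9]>>C[N:7](C)[CH:8]=[CH2:9]`, the reacting carbon C8 bears two groups and no hydrogen: a dimethylamino group, attached through N7, and a methyl group, whose carbon is C9. C8 and C9 bear no further heteroatom, and nitrogen is the one heteroatom in both structures. The step drawn here, read from left to right, is a 1,2-shift of hydrogen in a singlet carbene.

The reactant is that carbene, with C8 as its carbene carbon. C8 has two neighbours, N7 and C9, and the structure carries no formal charge. C9 holds three hydrogens, and one of them is H9, the atom that moves. N7 carries two methyl groups besides C8, and these two groups stand unchanged on both sides of the arrow.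

The product is an enamine. The dimethylamino group stands on a carbon-carbon double bond, at C8, and C8 holds the former H9 as its single hydrogen. C9 has become a methylene end with two hydrogens. Reactant and product are isomers: each holds four carbons, one nitrogen and nine hydrogens.

Which bonds change? H9 leaves C9 and arrives at C8, its direct neighbour. H9-C8 forms. H9-C9 breaks. C9-C8 rises to a double bond. One bond forms and one breaks in this step, and both belong to the same hydrogen.

The count of drawn bonds at each atom gives the same account. C8 goes from two bonds to four, the additions being H9 and a second bond to C9. C9 stays at four, having traded its bond to H9 for that second bond to C8. N7 stays at three, with the same three neighbours in both structures.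

The two bonds to watch along the path are H9-C8 and H9-C9, both at the moving hydrogen.

Energies are electronic, at B3LYP-D3(BJ)/def2-SVP in the gas phase, counted from the minimum at the reactant end of the path; how far a bond has come means the share made of its change in Wiberg bond order between the path's two ends. The step has a barrier of 29.5 kcal/mol and a reaction energy of -34.1 kcal/mol. At the saddle point H9-C8 measures 1.30 Å (bond order 0.48) and H9-C9 measures 1.35 Å (bond order 0.44). 52%: so far, on the mean, the two forming and breaking bonds have come at the saddle point; over 74 steps of the class, computed alike, the median is 48%, and the middle eight tenths run from 38% to 52%: this step lies at the upper edge of that span, within a point of its end. Up to a reaction energy of -53.6 kcal/mol, their median, these steps make up the more downhill half, with saddle points at a median of 44%; the other half at 51%: in this class the bonds have come less far at the saddle points of the more downhill steps; this step is of the less downhill half. Beside two other classes computed alike, from the most downhill on, each with its median reaction energy and the median of how far the bonds have come at its saddle points: this step's own class, 74 steps: -53.6 kcal/mol, 48%; 153 steps of the kind a hetero-Diels-Alder reaction of a heterodiene with an alkene: -28.7 kcal/mol, 36%; 75 steps of the kind a 1,3-shift of a silyl group from nitrogen to oxygen: +4.7 kcal/mol, 50%. Eight of ten or more of the steps of this step's class keep within 10 points of its median; allow for as much on a next step of the class; less far the more downhill that next step is.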